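Which barrier does the furan face in adding to the substrate, and how long are the two new carbon-carbon bonds at the transition state?

The reaction as drawn is `COc1ccc(cc1OC)C(/[CH:5]=[CH:8]/c1cc(=O)c(c[nH]1)O)=O.[cH:4]1[cH:2]o[cH:7][cH:6]1>>c1[nH]c([C@H:8]2[C@@H:7]3[CH:6]=[CH:4][C@@H:2](O3)[C@@H:5]2C(c2cc(c(cc2)OC)OC)=O)cc(=O)c1O`. In the substrate, C5 and C8 are the two carbons of a double bond: C5 bears the carbonyl of an aryl ketone, and C8 bears a six-membered ring that holds a nitrogen. In the furan, C7 and C2 are the ring carbons bonded to oxygen, with C6 and C4 between them. In the product, C8-C7 and C5-C2 are new bonds, C5-C8 is a single bond, C6 and C4 are joined by a double bond, and the oxygen bridges C7 and C2. As drawn, the step is a Diels-Alder reaction.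

The forecaster had the structures, the bonds that change, the method and the questions, but no number. The forecaster judged the furan a poor diene because it would give up the stabilization of its ring. The forecaster thought the alkene would lose conjugation on both sides, with the ketone at one end and the ring at the other. The forecaster reasoned that the ketone would make C8 the electrophilic end of the alkene, and that C8-C7 should be clearly shorter than C5-C2. The forecaster expected the ring on C8 to oppose this bias somewhat, and it concluded that the ketone's bias should prevail. The forecaster expected a moderate gap between the two lengths. The forecaster reasoned that one ketone should lower the barrier of a furan addition only partly. It expected attraction between the two partners to offset some of the electronic cost, because the large ring groups could stack on the furan.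

A neural network potential named OrbMol v2 gave energies and geometries. The potential imitates ωB97M-V/def2-TZVPD. A small network taught on like steps at the potential's target DFT level corrected geometries and energies alike. Gas-phase electronic energy is meant, measured from the isolated molecules.

For the two sides of the step, the calculation returns a -16.3 kcal/mol reaction energy between the separate, relaxed molecules of both sides. The reactants then face a barrier of 16.0 kcal/mol. The blind guess of 21.0 kcal/mol for the barrier lies 5.0 kcal/mol over the calculated value. A single initial conformer stands behind the barrier.

GFN2-xTB gave charges and Wiberg bond orders. The alkene unit of the substrate has a bond order of 1.39 for C5-C8 at the saddle. The furan carbons carry a bond order of 1.30 for C7-C6, a bond order of 1.54 for C6-C4 and a bond order of 1.33 for C4-C2. The two new bonds carry a bond order of 0.40 for C8-C7 and a bond order of 0.30 for C5-C2.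

As for the geometry, the optimised structure has C8-C7 measuring 2.04 Å at the saddle point. The guess of 2.08 Å for C8-C7 is 0.04 Å longer than the calculated value. The partner bond comes in with C5-C2 measuring 2.21 Å in the transition state. The forecast of 2.40 Å for C5-C2 is 0.19 Å longer than the calculated value. A hydrogen bond that is not drawn joins a hydrogen on nitrogen to an oxygen at all three points. The carbonyl group on the alkene lies under the diene (endo), and the other approach is not told here.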